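Of the four ways in which this dipole can join this alkene, which one comes to the smallest barrier?

Let us put the partners on the board. The dipole is `C/[N+:3]([CH2-:5])=[CH:4]/[C:1](C)=O`: C5 is its methylene end, N3 its middle atom, and C4 its other end, which carries the acetyl group through C1. The alkene is `C[C:9](C(F)(F)F)=[CH2:7]`: C7 is a bare methylene end, and C9 carries a methyl and a trifluoromethyl group. Each end of the dipole must find an end of the alkene, and that can happen in two senses. One sense is drawn here: `C/[N+:3]([CH2-:5])=[CH:4]/[C:1](C)=O.C[C:9](C(F)(F)F)=[CH2:7]>>C[N:3]1[CH2:5][CH2:7][C@:9](C)(C(F)(F)F)[C@@H:4]1[C:1](C)=O`. C4-C9 and C5-C7 form, and the two substituted carbons end up bonded to each other. The other sense is `C/[N+:3]([CH2-:5])=[CH:4]/[C:1](C)=O.C[C:9](C(F)(F)F)=[CH2:7]>>C[N:3]1[CH2:5][C@:9](C)(C(F)(F)F)[CH2:7][C@@H:4]1[C:1](C)=O`. There C4-C7 and C5-C9 form, and the substituted carbons stay apart. C9-C7 and N3-C4 each drop to a single bond in both senses. Either way the product has a five-membered ring containing the nitrogen.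

Each sense comes in two forms, endo and exo, named by the methyl group on the alkene: in endo it points to the side of the dipole's middle atom, in exo away from it. That gives us four paths, and we call them by those names.

Three questions lie open. How far have the two new bonds come at each transition state? How high does each transition state stand? And does the energy of the products run along with those heights?

To follow the new bonds we need a yardstick: the bond orders are of Wiberg's kind, in the IAO basis, at B3LYP-D3(BJ)/def2-SVP. We begin with the sense that joins C4 to C9. C4-C9 has covered 22% of the way to its product bond order at the transition state of the endo substituted carbons bonded path, and C5-C7 has covered 37% of the way to its product bond order. C4-C9 has covered 18% of the way to its product bond order at the transition state of the exo substituted carbons bonded path, and C5-C7 has covered 36% of the way to its product bond order. Now the sense that joins C4 to C7. C4-C7 has covered 28% of the way to its product bond order at the transition state of the endo substituted carbons apart path, and C5-C9 has covered 32% of the way to its product bond order. C4-C7 has covered 28% of the way to its product bond order at the transition state of the exo substituted carbons apart path, and C5-C9 has covered 32% of the way to its product bond order.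

Now the heights, and our convention for them: the level is ωB97M-V/def2-TZVP//B3LYP-D3(BJ)/def2-SVP in the gas phase, the energies are given in electronic energy and a barrier is counted from the separated molecules, unless something else is named. The calculation places all four saddle points for us. In rising order of the barrier in electronic energy above the separated molecules at ωB97M-V/def2-TZVP//B3LYP-D3(BJ)/def2-SVP in the gas phase: the exo substituted carbons apart path, 1.9 kcal/mol, and the exo substituted carbons bonded path, 1.9 kcal/mol, about the same; the endo substituted carbons apart path, 5.2 kcal/mol; the endo substituted carbons bonded path, 7.2 kcal/mol.

We set the two exo paths side by side. The barrier in electronic energy above the separated molecules at ωB97M-V/def2-TZVP//B3LYP-D3(BJ)/def2-SVP in the gas phase of the exo substituted carbons bonded path and that of the exo substituted carbons apart path lie 0.0 kcal/mol apart, which counts as about the same. The exo substituted carbons bonded path and the exo substituted carbons apart path lie too close to name a winner. Now each endo path in turn. The barrier in electronic energy above the separated molecules at ωB97M-V/def2-TZVP//B3LYP-D3(BJ)/def2-SVP in the gas phase of the exo substituted carbons bonded path lies 3.3 kcal/mol below that of the endo substituted carbons apart path. The barrier in electronic energy above the separated molecules at ωB97M-V/def2-TZVP//B3LYP-D3(BJ)/def2-SVP in the gas phase of the endo substituted carbons bonded path lies 5.3 kcal/mol above that of the exo substituted carbons bonded path.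

What sets the four transition states apart? We can ask how evenly the two new bonds grow on each path. In rising order of the synchronicity at the transition state: the exo substituted carbons bonded path, 0.67; the endo substituted carbons bonded path, 0.75; the endo substituted carbons apart path, 0.94, and the exo substituted carbons apart path, 0.94, about the same. Which has come further, C5-C7 or C4-C9, on the exo path that joins those atoms? At the transition state of the exo substituted carbons bonded path, C5-C7 is further along than C4-C9. And where do the saddle points stand along their paths? The transition state is early in all four paths.

Now the reaction energies. In rising order of the reaction energy in electronic energy between the separate, relaxed molecules of the two sides at ωB97M-V/def2-TZVP//B3LYP-D3(BJ)/def2-SVP in the gas phase: the endo substituted carbons apart path, -58.8 kcal/mol; the exo substituted carbons apart path, -56.9 kcal/mol, and the exo substituted carbons bonded path, -56.8 kcal/mol, about the same; the endo substituted carbons bonded path, -55.2 kcal/mol. Does the reaction energy go along with the barrier here?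

Among the four paths, in three of the five pairs that differ in both, the lower barrier in electronic energy above the separated molecules at ωB97M-V/def2-TZVP//B3LYP-D3(BJ)/def2-SVP in the gas phase goes with the lower reaction energy between the separate, relaxed molecules of the two sides, in the other two with the higher: the two do not go one way together.

We return to the four saddle points once more. The exo pair shows a barrier of -2.8 kcal/mol in electronic energy above the separated molecules at B3LYP-D3(BJ)/def2-SVP in the gas phase on the exo substituted carbons apart path and a barrier of -4.4 kcal/mol in electronic energy above the separated molecules at B3LYP-D3(BJ)/def2-SVP in the gas phase on the exo substituted carbons bonded path. The endo pair shows a barrier of 1.0 kcal/mol in electronic energy above the separated molecules at B3LYP-D3(BJ)/def2-SVP in the gas phase on the endo substituted carbons apart path and a barrier of 1.5 kcal/mol in electronic energy above the separated molecules at B3LYP-D3(BJ)/def2-SVP in the gas phase on the endo substituted carbons bonded path.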